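How high is the barrier when this three-nitrogen partner closes a ring onto the ester-bearing alkene, and does that figure change from one setting to the next?

In the reaction as drawn, `C/[N:7]=[N+:9](\C)[N-:6]C(=O)C(F)(F)F.COC(=O)[CH:1]=[CH2:8]>>COC(=O)[C@H:1]1[N:7](C)[N:9](C)[N:6](C(=O)C(F)(F)F)[CH2:8]1`, the bonds to be made are N7-C1 and N6-C8. Nothing has to break outright. N7-N9 drops to a single bond, and C1-C8 drops to a single bond.

Now take the left-hand partner atom by atom. N7 carries a methyl group and is double-bonded to N9. N9 carries the second methyl group and the formal plus charge. N6 carries the formal minus charge and the trifluoroacetyl group, bonded through its carbonyl carbon. The chain therefore has two ends, N7 and N6, with N9 between them.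

On the other partner, C1 carries the methyl ester group and one hydrogen, and C8 is the methylene end. The labels say which end meets which: N7 goes to the ester-bearing carbon C1, and N6 goes to the methylene end C8.

Next, read around the product as drawn: C1, N7, N9, N6, C8 and back to C1. That is a five-membered ring with three nitrogens in a row and two carbons. Both formal charges are gone, and each of the three nitrogens now has three single bonds. N7 and N9 keep their methyl groups, N6 keeps the trifluoroacetyl group, and C1 keeps the ester group outside the ring. C1 is now a stereocentre. Every atom of both partners is still present in the product.

N7-C1 and N6-C8 form in the same step, so there is one saddle point to ask about. It is an exo transition state, with the ester carbonyl group s-trans to the C1-C8 double bond, and there the reacting atoms form a ring of five atoms.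

Energies are electronic, at B3LYP-D3(BJ)/def2-SVP; the barrier is counted from the complex of the two partners; each number in a solvent rests on single points at the gas-phase geometries and is set against the gas phase; 0.5 kcal/mol or less counts as about the same. For this step, the calculation gives a barrier of 10.5 kcal/mol in the gas phase. For acetonitrile, the conductor-like model raises the barrier by 0.8 kcal/mol; SMD raises it by 0.7 kcal/mol. For toluene, the conductor-like model raises the barrier by 0.5 kcal/mol; SMD raises it by 0.2 kcal/mol: both count as about the same as in the gas phase. In the conductor-like model the barrier comes out about the same in acetonitrile and in toluene: 0.3 kcal/mol apart. Charges are IAO charges. The labelled atoms are the three chain nitrogens N7, N9 and N6 and the two alkene carbons C1 and C8; at them N7-C1 and N6-C8 form, N7-N9 drops to a single bond and C1-C8 drops to a single bond. At the transition state the labelled atoms bear 0.29 e less charge, signs aside, than at the reactant end of the path. Of every 100 steps computed alike whose labelled atoms bear over 0.10 e less charge, signs aside, at the transition state, acetonitrile in the conductor-like model lowers the barrier in 31, leaves it about the same in 35 and raises it in 34: this step is one of the 34 with the higher barrier; in SMD acetonitrile raises this step's barrier.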